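The bonds to be made and the bonds to be given up can be read from the labels in `[CH2:9]=[N+:2]=[N-:7].CS(=O)(=O)[C:5](C)=[CH2:1]>>CS(=O)(=O)[C@:5]1(C)[CH2:9][N:2]=[N:7][CH2:1]1`. The step drawn here, read from left to right, is a 1,3-dipolar cycloaddition of a diazo compound to an alkene. On the left stand two molecules. One is diazomethane, `[CH2:9]=[N+:2]=[N-:7]`, a chain of C9, N2 and N7, drawn with a formal positive charge on N2 and a formal negative charge on N7. The other is the alkene `[CH2:1]=[C:5](C)S(C)(=O)=O`, whose double bond runs between C5 and C1. On the right stands one molecule, the pyrazoline `C[C:5]1(S(C)(=O)=O)[CH2:9][N:2]=[N:7][CH2:1]1`. Two bonds form: C9-C5 joins the carbon end of the diazo chain to the alkene carbon C5, and N7-C1 joins the nitrogen end of that chain to the alkene carbon C1. C9-N2 drops to a single bond. C5-C1 drops to a single bond. Neither of these two is lost outright: each stays in the product as a single bond. The two alkene carbons and the three atoms of the diazo chain make up a five-membered ring, with C5, C9, N2, N7 and C1 in turn. The formal charges on N2 and N7 are gone on the product side. C5 bears a methyl group and a methylsulfonyl group, whose sulfur is attached directly to C5. C1 and C9 are methylene carbons with two hydrogens each. A single level serves throughout, B3LYP-D3(BJ)/def2-SVP in the gas phase, for geometries and harmonic frequencies too; both reaction energies are differences between the separate, relaxed molecules of the two sides, product side less reactant side; the class is one in which two molecules become one. This step's reaction energy is -35.9 kcal/mol in electronic energy and -30.3 kcal/mol with zero-point energy: a correction of +5.6 kcal/mol. Zero-point energy is what vibrations hold even at absolute zero; one molecule made from two has more vibrations than the two had together. Leaving the class aside and counting all 22,029 computed steps in which two molecules become one, none larger than 28 non-hydrogen atoms, the median correction is +4.5 kcal/mol, four in five from +3.4 kcal/mol to +5.6 kcal/mol; so a step of no known class is estimated by its electronic reaction energy plus 4.5 kcal/mol, with 1.1 kcal/mol as the margin. That margin comes from the classes counted, most of them cycloadditions, and holds less often outside them. Narrowed to this class (719 counted steps) the median correction is +4.9 kcal/mol and four in five fall between +4.1 kcal/mol and +5.6 kcal/mol; the step told here stands at the upper end of that range. The finer rule puts the reaction energy with zero-point energy of a further step of the class at its electronic reaction energy plus 4.9 kcal/mol, margin 0.8 kcal/mol (how far that range reaches from its median); a margin here is on the correction alone, not on the reaction energy's own accuracy. This step by the coarser rule: -31.4 kcal/mol, against -30.3 kcal/mol from the calculation, a gap of 1.1 kcal/mol, inside that rule's margin of 1.1 kcal/mol. The class's rule yields -35.9 kcal/mol plus 4.9 kcal/mol, that is -31.0 kcal/mol, and leaves 0.7 kcal/mol to the computed -30.3 kcal/mol: inside the class's margin of 0.8 kcal/mol; here the class's rule comes nearer.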